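Read as drawn, the azide `C=C[N:2]=[N+:5]=[N-:8]` carries a vinyl group on N2, the nitrogen at one end of its chain of three; N5 stands in the middle with a formal positive charge and N8 at the open end with a formal negative one. The alkene `[CH2:1]=[C:6](C)C` is unsymmetrical: C6 bears two methyl groups, while C1 is a plain methylene end. In the labelled form the step is `C=C[N:2]=[N+:5]=[N-:8].C[C:6](C)=[CH2:1]>>C=C[N:2]1[N:5]=[N:8][CH2:1][C:6]1(C)C`. Two bonds form. N2-C6 is a new bond that joins the vinyl-bearing nitrogen to the carbon with the two methyl groups, and N8-C1 is a new bond that joins the open end of the azide to the methylene carbon. C6-C1 drops to a single bond, and so does N2-N5. The product `C=C[N:2]1[N:5]=[N:8][CH2:1][C:6]1(C)C` is a ring of five atoms as drawn, with a nitrogen-nitrogen double bond left between N5 and N8.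

At the saddle point the reacting atoms form a ring of five atoms. The saddle point and the minima on both sides of it were optimised at B3LYP-D3(BJ)/def2-SVP in the gas phase; every other level discussed below is a single point on those geometries. What this case can show is limited to that design. How far does the barrier of this one step differ from level to level? Which of the levels moves it, which way, and by how much?

A convention comes before the numbers: energies are given in electronic energy at B3LYP-D3(BJ)/def2-SVP in the gas phase, unless something else is named, and a barrier is counted from the separated molecules.

The shifts are taken from the geometry's own level outward, beginning with the two levels whose names lack the dispersion term. In the calculation, going from B3LYP-D3(BJ)/def2-SVP to B3LYP/6-31G(d)//B3LYP-D3(BJ)/def2-SVP, in electronic energy in the gas phase, raises the barrier, counted from the separated molecules, by 5.5 kcal/mol. With the basis set of the geometry kept, going from B3LYP-D3(BJ)/def2-SVP to B3LYP/def2-SVP//B3LYP-D3(BJ)/def2-SVP, in electronic energy in the gas phase, raises the barrier, counted from the separated molecules, by 6.6 kcal/mol. Next come the levels whose names keep the term. Here going from B3LYP-D3(BJ)/def2-SVP to B3LYP-D3(BJ)/6-31G(d)//B3LYP-D3(BJ)/def2-SVP, in electronic energy in the gas phase, lowers the barrier, counted from the separated molecules, by 1.2 kcal/mol. For the triple-zeta set, going from B3LYP-D3(BJ)/def2-SVP to B3LYP-D3(BJ)/def2-TZVP//B3LYP-D3(BJ)/def2-SVP, in electronic energy in the gas phase, raises the barrier, counted from the separated molecules, by 4.0 kcal/mol. For the remaining level, going from B3LYP-D3(BJ)/def2-SVP to PBE0-D3(BJ)/def2-SVP//B3LYP-D3(BJ)/def2-SVP, in electronic energy in the gas phase, moves the barrier, counted from the separated molecules, by 0.1 kcal/mol, which counts as about the same.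

How high, then, is the barrier itself at each of these levels? The single points answer for this saddle point alone: with the saddle point and the minima on both sides kept as optimised at B3LYP-D3(BJ)/def2-SVP, the barrier in electronic energy above the separated molecules in the gas phase comes to 13.8 kcal/mol at B3LYP-D3(BJ)/def2-SVP, 19.3 kcal/mol at B3LYP/6-31G(d), 20.5 kcal/mol at B3LYP/def2-SVP, 12.7 kcal/mol at B3LYP-D3(BJ)/6-31G(d), 17.8 kcal/mol at B3LYP-D3(BJ)/def2-TZVP and 13.9 kcal/mol at PBE0-D3(BJ)/def2-SVP.

The reaction energies form a separate matter. The geometry's own level yields a -28.4 kcal/mol reaction energy in electronic energy between the separate, relaxed molecules of the two sides at B3LYP-D3(BJ)/def2-SVP in the gas phase. The single points without the dispersion term in their names give a -22.9 kcal/mol reaction energy in electronic energy between the separate, relaxed molecules of the two sides at B3LYP/6-31G(d)//B3LYP-D3(BJ)/def2-SVP in the gas phase and a -21.0 kcal/mol reaction energy in electronic energy between the separate, relaxed molecules of the two sides at B3LYP/def2-SVP//B3LYP-D3(BJ)/def2-SVP in the gas phase. The computed values then continue with a -30.3 kcal/mol reaction energy in electronic energy between the separate, relaxed molecules of the two sides at B3LYP-D3(BJ)/6-31G(d)//B3LYP-D3(BJ)/def2-SVP in the gas phase and a -22.2 kcal/mol reaction energy in electronic energy between the separate, relaxed molecules of the two sides at B3LYP-D3(BJ)/def2-TZVP//B3LYP-D3(BJ)/def2-SVP in the gas phase. The series closes with a -36.0 kcal/mol reaction energy in electronic energy between the separate, relaxed molecules of the two sides at PBE0-D3(BJ)/def2-SVP//B3LYP-D3(BJ)/def2-SVP in the gas phase.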